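Aryl rings sit on both heteroatoms of the imidate on the left of `Fc1ccccc1/[N:3]=[CH:9]/[O:1][c:6]1ccccc1>>Fc1ccccc1[N:3]([CH:9]=[O:1])[c:6]1ccccc1`. As drawn, from left to right, this step is a Chapman rearrangement. The chain between the two rings has three atoms: N3, C9 and O1. C9 carries one hydrogen, a double bond to N3 and a single bond to O1. N3 has two neighbours, C9 and a carbon of the fluorinated ring, and bears no hydrogen. That ring is a six-membered benzene ring with its fluorine in the ortho position, on the carbon next to the one bonded to N3. O1 also has two neighbours, C9 and C6. C6 is the ring carbon of an unsubstituted phenyl group, with two ring neighbours and O1 as its third partner, and it carries no hydrogen. The molecule holds no further functional group beyond the fluorine.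

Four bonds change, all among the four atoms O1, C6, N3 and C9. C6-O1 breaks and C6-N3 forms as a new bond, and C6 is the atom that changes partner, taking the phenyl group from oxygen to nitrogen. C9-N3 drops to a single bond, and O1-C9 rises to a double bond. The hydrogen on C9 keeps its place, as do the carbon-fluorine bond and the bond from N3 to the fluorinated ring. One molecule gives one molecule, with the same atoms on both sides. In the product, a tertiary formamide, N3 bears three carbon groups: the fluorinated ring, the phenyl group and the formyl carbon C9, which now bears its hydrogen and a double bond to O1.

Both barriers count from the reactant at its lowest located minimum, at B3LYP-D3(BJ)/def2-SVP in the gas phase, with geometries and harmonic frequencies of that level; in this class one molecule passes through the saddle point. The energy that vibrations keep at absolute zero, the zero-point energy, differs between starting point and saddle point: that difference is added. The barrier goes from 43.1 kcal/mol in electronic energy to 41.4 kcal/mol with zero-point energy: by -1.7 kcal/mol. Over 127 counted reactions of the class: a median of -1.7 kcal/mol, -1.9 kcal/mol to -1.4 kcal/mol for four in five. What to try on a further reaction of the class: take off 1.7 kcal/mol, allow a margin of 0.3 kcal/mol; at least four cases in five stayed inside that. Here: 43.1 kcal/mol less 1.7 kcal/mol leaves 41.4 kcal/mol, against 41.4 kcal/mol computed: 0.0 kcal/mol apart, inside the margin.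

How often such an estimate holds was counted on some computed cases of the class; for further cases it may hold less often.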